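One bond has to break in `CC(=O)[C@@H:4]1[CH:2]=[CH:8][O:5]1>>CC(=O)/[CH:4]=[CH:2]/[CH:8]=[O:5]`: O5-C4. No atoms that stand apart on the left become bonded on the right. The other three bonds of the ring remain in place with a new drawn order: C2-C4 rises to a double bond, O5-C8 rises to a double bond, and C8-C2 drops to a single bond. The reactant is a four-membered ring of three carbons and one oxygen. The acetyl group sits on C4, one end of the bond that breaks, and C4 is the only ring carbon with a substituent other than hydrogen. On the right the ring is gone, and an open chain carries a ketone at one end and an aldehyde at the other.

The step drawn here, read from left to right, is a four-electron ring opening of a 2H-oxete.

Several things are open here. How long is O5-C4 at the saddle point? Do the three other ring bonds keep pace with it, or does one of them trail? Does charge gather on O5 or on C4 as these two atoms part? How high is the climb, and where does the step end?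

Start with the breaking bond. The transition state found for this opening has a carbonyl group turned s-cis to the forming double bond beside it, and along the path the breaking bond runs from an O5-C4 distance of 1.47 Å at the reactant end of the path to an O5-C4 distance of 1.97 Å at the transition state. Distance alone leaves the electronic change unstated, and the bond orders speak to that. The charges are IAO charges and the bond orders are of Wiberg's kind, in the IAO basis, at B3LYP-D3(BJ)/def2-SVP. O5-C4 has made 45% of its change in bond order at the transition state, with O5-C4 with a bond order of 0.54. The three other ring bonds appear as O5-C8 with a bond order of 1.38, C2-C4 with a bond order of 1.25 and C8-C2 with a bond order of 1.51.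

Now the two atoms that part. The calculation places -0.37 e on O5 at the reactant end of the path and -0.41 e on O5 at the transition state. The carbon at the other end of the bond carries 0.06 e on C4 at the reactant end of the path and 0.04 e on C4 at the transition state.

Where does this structure lie between the ring and the open chain? The saddle point is central, and the path runs in one stage.

That leaves the energies. Energies are given in electronic energy at PBE0-D3(BJ)/def2-SVP//B3LYP-D3(BJ)/def2-SVP in the gas phase, unless something else is named, and a barrier is counted from the reactant at its lowest located minimum. The calculation gives a barrier of 29.7 kcal/mol in electronic energy above the reactant at its lowest located minimum at PBE0-D3(BJ)/def2-SVP//B3LYP-D3(BJ)/def2-SVP in the gas phase. The step ends with a -24.9 kcal/mol reaction energy in electronic energy between the separate, relaxed molecules of the two sides at PBE0-D3(BJ)/def2-SVP//B3LYP-D3(BJ)/def2-SVP in the gas phase.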